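`CC[O:1][C:9]1(CC(=O)OC)[N:7]=[N:6]1`

The bonds to watch are C9-N7 and C9-N6: `CC[O:1][C:9]1(CC(=O)OC)[N:7]=[N:6]1>>CC[O:1][C:9]CC(=O)OC.[N:7]#[N:6]`. As drawn, from left to right, this step is a loss of dinitrogen from a diazirine to a carbene. The left side is one neutral molecule built round a three-membered ring of one carbon and two nitrogens, with a double bond between the two nitrogens. C9 is the ring carbon; N7 and N6 are the nitrogens. Besides its two ring bonds, C9 carries two groups: an ethoxy group, bound through O1, and a methylene carbon that links it to a methyl ester. C9 bears no hydrogen. On the right side stand two molecules. Both C9-N7 and C9-N6 break, and the drawing shows no new bond between atoms that were apart on the left. N7 and N6 make up the product `N#N`, with a triple bond between them. The other product, `CC[O:1][C:9]CC(=O)OC`, has C9 with two bonds, one to O1 and one to the methylene carbon. All energies are electronic energies in the gas phase; reaction energies are differences between the separate, relaxed molecules of the two sides; the two levels differ in how the energy is computed, not in the structures: the geometries are those of B3LYP-D3(BJ)/def2-SVP. The reaction energy of this step is 4.5 kcal/mol at B3LYP-D3(BJ)/def2-SVP, -3.4 kcal/mol at B3LYP-D3(BJ)/def2-TZVP, a shift of -7.9 kcal/mol; so the reaction energy changes sign with the level. In this class, with 106 steps counted, the shift has its median at -7.9 kcal/mol; -8.5 kcal/mol to -7.2 kcal/mol holds eight of ten; this step is among those counted and lies inside that span. On a further step of the class, its reaction energy at B3LYP-D3(BJ)/def2-SVP less 7.9 kcal/mol stands for the one at B3LYP-D3(BJ)/def2-TZVP, with a margin of 0.7 kcal/mol (how far that span reaches from its median); that margin is on the change of level alone. On this step 4.5 kcal/mol less 7.9 kcal/mol gives -3.4 kcal/mol, which is the value computed at B3LYP-D3(BJ)/def2-TZVP to the tenth; without the median shift the two values lie 7.9 kcal/mol apart.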